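`O=[N+]([O-])c1cc[c:6]([O:3]/[CH:9]=[N:4]/c2ccccc2)cc1>>O=[N+]([O-])c1cc[c:6]([N:4](c2ccccc2)[CH:9]=[O:3])cc1`

`c1ccc(/[N:4]=[CH:9]/[O:3][c:6]2ccccc2)cc1>>c1ccc([N:4]([CH:9]=[O:3])[c:6]2ccccc2)cc1`

The two reactions drawn here belong to one class: read from left to right, each is a Chapman rearrangement.

One group separates the two structures: the nitro member carries a nitro group on the ring that holds C6, and the hydrogen member has a hydrogen at that ring position. Everything else in the drawings is the same. Each starting material has one central carbon, C9, which bears a hydrogen, a single bond to O3 and a double bond to N4. N4 carries a phenyl ring. O3 is attached to C6, a carbon of the second ring, which makes that ring a para-nitrophenoxy group in the nitro member and a plain phenoxy group in the hydrogen member.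

The reacting atoms are the same four in both reactions. C6-N4 forms and C6-O3 breaks, so the second ring ends up on nitrogen. O3-C9 rises to a double bond, and C9-N4 drops to a single bond.

The nitro group sits further off, on neither a reacting atom nor a neighbour of one. Its ring carbon stands para to C6, with two ring carbons between them on either side.

Each product is a formamide, with C9 still bearing its hydrogen and N4 holding two aryl rings. The nitro member gives the formamide with a phenyl and a para-nitrophenyl ring on N4, and the hydrogen member gives the diphenyl formamide.

At 1.0 kcal/mol or less a gap counts as too close to call; every barrier below is an electronic energy at B3LYP-D3(BJ)/def2-SVP; both media are asked on one set of geometries, optimised in the gas phase; a barrier means, for both members, the height above the reactant at its lowest located minimum.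

In the gas phase one finds a barrier of 40.7 kcal/mol for the nitro member and of 44.6 kcal/mol for the hydrogen member; the gap is 3.9 kcal/mol, and the lower barrier is the nitro member's.

In a conductor-like polarizable continuum model of toluene, the nitro member has a barrier of 38.3 kcal/mol and the hydrogen member one of 43.4 kcal/mol: the nitro member has the lower one, by 5.1 kcal/mol.

The barriers move by -2.4 kcal/mol for the nitro member and by -1.2 kcal/mol for the hydrogen member between the gas phase and the conductor-like model of toluene; taken as the hydrogen member's barrier less the nitro member's, the gap is +3.9 kcal/mol in the gas phase and +5.1 kcal/mol in the conductor-like model of toluene, a move of 1.2 kcal/mol.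

For the 178 pairs counted in this class, which 132 reactions make up, the sizes of the moves have these medians: 1.1 kcal/mol for a barrier, 0.4 kcal/mol for a gap; for eight of ten gaps the move is 0.8 kcal/mol or less; where the gap is called in the gas phase, in 99 pairs, the order holds in the conductor-like model of toluene in 85, turns in none and is too close to call in 14; this pair is one of those counted.

Should a further pair of this class come up, the estimate of the gap in the conductor-like model of toluene is the gap in the gas phase, to within 0.8 kcal/mol in eight cases of ten; the barriers themselves move at least twice as far: 1.1 kcal/mol in the median against 0.4 kcal/mol; these numbers leave aside how near the continuum model comes to the truth.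

For this pair the gap's move is 1.2 kcal/mol: beyond the 0.8 kcal/mol of eight in ten; the pair's order holds: the nitro member has the lower barrier in the gas phase and in the conductor-like model of toluene.

How often such an estimate holds was counted on some computed cases of the class; for further cases it may hold less often.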